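The first question on seeing `CC(=O)[N-:9][N+:5](C)=[CH2:8].c1cc([C:2]#[CH:3])ccn1>>CC(=O)[N:9]1[N:5](C)[CH2:8][C:2](c2ccncc2)=[CH:3]1` concerns the acetyl group on N9. As drawn, from left to right, this step is a 1,3-dipolar cycloaddition of an azomethine imine to an alkyne. Partner A is `[CH2:8]=[N+:5](C)[N-:9]C(C)=O`, which bears N5, C8 and N9, and partner B is `[CH:3]#[C:2]c1ccncc1`, which bears C2 and C3. In the drawing, C8 is the methylene end bonded to N5, and N9 carries the acetyl group. C2 bears the pyridine ring, and C3 carries the terminal hydrogen. Two new bonds must form, C8-C2 and N9-C3. The drawing also turns the double bond C8-N5 into a single bond and the triple bond C2-C3 into a double bond. The product `CC(=O)N1C=C(c2ccncc2)CN1C` holds a five-membered ring with two nitrogens side by side.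

The forecaster reasoned that the acetyl group would draw electron density away from N9, and mistakenly took this to make that end the weaker nucleophile, though in an azomethine imine the terminal nitrogen is the nucleophilic end. On that mistaken premise it reasoned that the methylene carbon C8, in fact the electrophilic end, would be the stronger nucleophile, and it also took C8 to be the more open end. The forecaster thought the pyridyl ring should polarise the alkyne and make C2 the more electrophilic of the two alkyne carbons, a ranking that is probably mistaken, since such an electron-poor ring makes the far carbon, C3, the more electrophilic one. The forecaster expected a lopsided saddle point from these unequal ends. From these premises the forecaster argued that the main orbital interaction should run from the carbon end of the dipole to the alkyne. It concluded that C8-C2 should be formed to a greater extent than N9-C3. It guessed the N9-C3 distance to be the longer of the two. The forecaster reasoned that the free-energy barrier should include the loss of translational and rotational entropy as two molecules come together, and it guessed a figure on that footing. Both forming bonds should still be long at the saddle point, and the alkyne should be only slightly bent. The forecaster concluded that the transition state would be early.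

Now to the saddle point itself. The optimised structure has C8-C2 measuring 2.39 Å at the transition state. The forecast of 2.22 Å for C8-C2 came out 0.17 Å too short. On the nitrogen side of the ring, the structure has N9-C3 measuring 2.13 Å. The forecast of 2.42 Å for N9-C3 came out 0.29 Å too long. At the far end of the path the ring is closed, with C8-C2 measuring 1.52 Å at the product end of the path and N9-C3 measuring 1.39 Å.

The saddle point carries a single imaginary frequency of 305i cm-1. Turning to that motion, of the stretching of the two forming bonds in the imaginary mode, C8-C2 makes up 65%; of the stretching of the two forming bonds in the imaginary mode, N9-C3 makes up 35%. The path runs in one stage, and along the path N9-C3 and C8-C2 change together.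

Charges are IAO charges and bond orders are Wiberg bond orders in the IAO basis, at B3LYP-D3(BJ)/def2-SVP. The forming bonds show C8-C2 with a bond order of 0.22 at the transition state and N9-C3 with a bond order of 0.32. Inside the two partners, the saddle point has C8-N5 with a bond order of 1.49 and C2-C3 with a bond order of 2.48. Charge passes between the molecules as well: partner A has given up 0.13 e of charge at the transition state, and partner B has taken up 0.13 e of charge at the transition state. Measured against the product, C8-C2 has covered 22% of the way to its product bond order at the transition state, and N9-C3 has covered 28% of the way to its product bond order. The guess that C8-C2 would be formed to a greater extent than N9-C3 does not hold. On average the two forming bonds stand at 25% of their change in bond order. The blind forecast that the transition state would be early holds: the saddle point is early.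

What remains is the cost of getting there. Unless something else is named, barriers are counted from the separated molecules and given in free energy (low modes after Grimme, 1 atm), in the gas phase, at ωB97M-V/def2-TZVP//B3LYP-D3(BJ)/def2-SVP. The bill can be split between bending the molecules and what they gain from each other. The 11.2 kcal/mol of electronic energy to distort partner A, the 8.0 kcal/mol of electronic energy to distort partner B and the electronic interaction energy of -12.6 kcal/mol between them add up to the barrier of 6.6 kcal/mol in electronic energy above the separated molecules at B3LYP-D3(BJ)/def2-SVP in the gas phase. The electronic distortion energy of partner B at B3LYP-D3(BJ)/def2-SVP in the gas phase, 8.0 kcal/mol, is smaller than that of partner A, 11.2 kcal/mol. Over the whole step, the calculation gives a reaction energy of -46.5 kcal/mol at ωB97M-V/def2-TZVP//B3LYP-D3(BJ)/def2-SVP in the gas phase, in free energy (low modes after Grimme, 1 atm), between the separate, relaxed molecules of the two sides.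

Last comes the climb itself. On the geometries optimised at B3LYP-D3(BJ)/def2-SVP, the saddle point's and those of the minima on both sides, the barrier in free energy (low modes after Grimme, 1 atm) above the separated molecules in the gas phase comes to 20.6 kcal/mol at B3LYP-D3(BJ)/def2-SVP, 28.7 kcal/mol at B3LYP/6-31G(d), 24.2 kcal/mol at B3LYP-D3(BJ)/def2-TZVP, 23.6 kcal/mol at M06-2X/6-31G(d) and 25.7 kcal/mol at ωB97M-V/def2-TZVP. The blind forecast of 23.0 kcal/mol for the barrier in free energy (low modes after Grimme, 1 atm) above the separated molecules at ωB97M-V/def2-TZVP//B3LYP-D3(BJ)/def2-SVP in the gas phase came out 2.7 kcal/mol too low.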